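Which bonds have to be made and which broken in `CC[c:3]1[n:8][n:11][cH:5][n:4][n:2]1.CO[C:10]#[CH:1]>>CC[C@:3]12[N:8]=[N:11][C@H:5]([N:4]=[N:2]1)[C:10](OC)=[CH:1]2`?

The step drawn here, read from left to right, is a Diels-Alder reaction of an azine with an alkyne.

Two bonds have to be made, C3-C1 and C5-C10, and no bond of either reactant is gone on the product side. One reactant, `CC[c:3]1[n:8][n:11][cH:5][n:4][n:2]1`, is a six-membered ring of four nitrogen atoms and two carbon atoms. Its two carbons, C3 and C5, stand opposite each other; C3 carries an ethyl group and C5 a hydrogen. The other reactant, `[CH:1]#[C:10]OC`, is an alkyne: C10 carries a methoxy group through its oxygen, and C1 is the terminal carbon, with a hydrogen. The triple bond C1-C10 becomes a double bond. In the ring, C3-N2, C3-N8, N4-C5 and N11-C5 each drop to a single bond, while N2-N4 and N8-N11 each rise to a double bond. The product, `CC[C@:3]12[CH:1]=[C:10](OC)[C@H:5]([N:11]=[N:8]1)[N:4]=[N:2]2`, is a bridged bicycle with C3 and C5 as its bridgeheads, joined by three bridges of two atoms each: N8 and N11, N2 and N4, C1 and C10. On the product side C3 has four neighbours, namely C1, N2, N8 and the ethyl carbon, and C5 has C10, N4, N11 and its hydrogen.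

One set of geometries, optimised at B3LYP-D3(BJ)/def2-SVP, serves both levels; all energies are electronic energies in the gas phase; a reaction energy is the difference between the separate, relaxed molecules of the two sides.

The reaction energy of this step is -40.4 kcal/mol at B3LYP/def2-SVP, -48.3 kcal/mol at B3LYP-D3(BJ)/def2-SVP: a shift of -7.9 kcal/mol.

For this class (182 counted steps), the same change of level shifts the reaction energy by -8.8 kcal/mol in the median, by -11.0 kcal/mol to -6.9 kcal/mol in eight of ten; this step is among those counted and lies inside that span.

For a further step of this class, the reaction energy at B3LYP-D3(BJ)/def2-SVP is estimated as the one at B3LYP/def2-SVP less 8.8 kcal/mol, with a margin of 2.2 kcal/mol (how far that span reaches from its median); the margin is on the shift between the two levels alone, not on how accurate either level is.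

Worked on this step, -40.4 kcal/mol less 8.8 kcal/mol makes -49.2 kcal/mol, against -48.3 kcal/mol at B3LYP-D3(BJ)/def2-SVP, a gap of 0.9 kcal/mol, inside the margin; the rule aside, 7.9 kcal/mol separates the value at B3LYP/def2-SVP from the value at B3LYP-D3(BJ)/def2-SVP.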